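`CC(=O)[CH:3]=[N+:8]=[N-:4].CC(C)(C)[C:2]#[C:1]C`

Five atoms make up the ring in which the bonds change: C3, N8 and N4 of the one partner, C2 and C1 of the other. The step as drawn is `CC(=O)[CH:3]=[N+:8]=[N-:4].CC(C)(C)[C:2]#[C:1]C>>CC(=O)[C@@H:3]1[N:8]=[N:4][C:2](C(C)(C)C)=[C:1]1C`. The step drawn here, read from left to right, is a 1,3-dipolar cycloaddition of a diazo compound to an alkyne.

Reading the left side, C3 carries one hydrogen and a carbonyl group and is joined to N8, which has a formal plus charge; N4, at the end of the chain, has a formal minus charge. In the other partner, C2 and C1 are the two carbons of the triple bond: C2 bears the tert-butyl group, C1 a methyl group. Reading the right side, two bonds form, C3-C1 and N4-C2. The drawing ties C3 to the carbon with the methyl group and N4 to the carbon with the tert-butyl group. C3-N8 drops to a single bond. C1-C2 is drawn triple on the left and double on the right. N8-N4 is drawn double on both sides. The formal charges are gone on the right, and C3 is now a stereocentre, with the carbonyl group and its hydrogen still on it. The transition state is s-trans: the carbonyl group on C3 has its oxygen on the side of its bond to C3 away from the double bond C3-N8.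

For what comes next, energies are given in electronic energy at B3LYP-D3(BJ)/def2-SVP in the gas phase and a barrier is counted from the complex of the two partners, unless something else is named. Likewise, bond orders are Wiberg bond orders in the IAO basis.

Now to walk the path from the left side of the drawing to the right. Along the path the bonds change in one stage. How far apart do C3 and C1, and N4 and C2, stand near the start of the stretch? 1% into the stretch of the path in which the bonds change, the electronic energy at B3LYP-D3(BJ)/def2-SVP in the gas phase stands at 15.0 kcal/mol above the complex of the two partners; C3-C1 is 2.66 Å long (bond order 0.05), N4-C2 is 2.55 Å long (0.06). Where does the transition state lie? 33% of the stretch of the path in which the bonds change lies before the transition state. And how high is it? The calculation gives a barrier of 23.1 kcal/mol in electronic energy above the complex of the two partners at B3LYP-D3(BJ)/def2-SVP in the gas phase. Beside it stands a barrier of 25.4 kcal/mol in electronic energy above the complex of the two partners at ωB97M-V/def2-TZVP//B3LYP-D3(BJ)/def2-SVP in the gas phase. Is that transition state early or late? Early or late is judged here by the bond orders: on average the two forming bonds have come 27% of their way at the transition state (early under 40%, late over 60%), which makes it early; the place on the way, in per cent of the stretch, is a second measure.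

Now back to C3-C1 and N4-C2, at a second place on the path. 52% into the stretch of the path in which the bonds change, the electronic energy at B3LYP-D3(BJ)/def2-SVP in the gas phase stands at 17.7 kcal/mol above the complex of the two partners; C3-C1 is 2.06 Å long (bond order 0.54), N4-C2 is 2.05 Å long (0.54). At 52% of that stretch the path is not yet at its end: the energy there lies 55.3 kcal/mol above the minimum at the product end of the path. The calculation finds a -37.6 kcal/mol reaction energy in electronic energy between the minima at the two ends of the path at B3LYP-D3(BJ)/def2-SVP in the gas phase.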